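Three atoms carry the change in `c1(c2cc(c[n:9]c2oc1C(=O)c1ccc(F)cc1)Br)N.c1c(ccc(c1)F)[CH2:4][Br:1]>>[n+:9]1(c2c(c(c(o2)C(=O)c2ccc(cc2)F)N)cc(c1)Br)[CH2:4]c1ccc(cc1)F.[Br-:1]`. N9 is a ring nitrogen with no substituent on the left side. One neighbour is the fusion carbon that also carries the ring oxygen, the other is a ring carbon with one hydrogen, and the ring bromine stands on the next carbon beyond that. C4 is a methylene carbon bearing Br1 and a fluorophenyl ring. On the right, N9 carries C4 and a positive formal charge, and Br1 stands alone as bromide.

The drawing shows a displacement of halide from an alkyl halide by a pyridine-type nitrogen. Between the two sides, N9-C4 forms and C4-Br1 breaks. How high is the saddle point between these sides, in which kind of energy is that height quoted, and from which zero is it counted?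

In this discussion, counting starts at the isolated molecules, with gas-phase electronic energy, where nothing else is named. The coordinates and energies were taken from OrbMol v2, a neural network potential. For the substrate and the fluorobenzyl bromide, the calculation returns a 29.7 kcal/mol barrier in electronic energy above the isolated molecules. The barrier comes from a single starting conformer.

What does the kind of energy do to that figure? Free energy is the kind to set beside it. The barrier measured from the separated molecules rises by 14.5 kcal/mol once free energy (low modes after Grimme, at 298 K and 1 atm) replaces electronic energy. In the treatment of low modes after Grimme, the entropy of each vibration lies between that of a harmonic oscillator and that of a free rotor, a softer vibration lying closer to the rotor, while zero-point energy and enthalpy stay harmonic. The free-energy figure for the step is a 44.2 kcal/mol barrier in free energy above the separate molecules.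

From where is the barrier counted? For two reacting molecules there are two zeros to choose between. The electronic barrier is 11.7 kcal/mol higher from the complex of both partners than from the isolated molecules. On the second zero the step has a 41.4 kcal/mol barrier in electronic energy above the partners' complex. The matching free-energy figure is a 40.9 kcal/mol barrier in free energy above the complex of the two partners. The potential was fitted to ωB97M-V in def2-TZVPD.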